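`COCC[S:4]C.C1CC1[C:7](=[O:3])[O:1][OH:8]`

Question: in the step drawn here, which bonds change between which atoms, and what barrier does the calculation give for it? On S4 in `COCC[S:4]C.C1CC1[C:7](=[O:3])[O:1][OH:8]>>COCC[S@:4](C)=[O:8].C1CC1[C:7]([OH:3])=[O:1]` sit a methyl group and a methoxyethyl chain, whose ether oxygen stands two carbons away from S4 and keeps its bonds as drawn on both sides. As drawn, from left to right, this step is an oxidation of a sulfide or thiophene at sulfur by a peracid.

The sulfide is an open chain: S4 has two carbon neighbours and no bond to oxygen or hydrogen. In the peracid, C7 bears the cyclopropyl group, the doubly bonded O3 and a single bond to O1. O1 links C7 to O8, and H8 is the only other neighbour of O8. The cyclopropyl ring has three carbon atoms, and it stands unchanged in the product acid.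

Two bonds form in this step and two break. O8 leaves the peroxy link: O8-O1 breaks, and S4-O8 forms, a new bond between the sulfide sulfur and this oxygen. H8 leaves O8: O8-H8 breaks, and H8-O3 forms, on the oxygen drawn as the carbonyl oxygen of the peracid. At C7 the two oxygens trade their drawn bond orders: O1-C7 rises to a double bond, and C7-O3 drops to a single bond. The products are a sulfoxide, drawn as one configuration at S4, and cyclopropanecarboxylic acid.

On geometries from B3LYP-D3(BJ)/def2-SVP throughout: electronic energies in the gas phase, with barriers from the complex of the two partners. From the separated molecules this step's barrier at B3LYP-D3(BJ)/def2-SVP reads 1.1 kcal/mol; they first bind to a complex 12.3 kcal/mol below them, and from that complex the barriers here are counted. The depth of the complex is no sharp number here: in a double-zeta basis close partners borrow each other's basis functions, and that lowers both the complex and the transition state by a few kcal/mol against the separated molecules. -2.1 kcal/mol: by so much this step's barrier moves from B3LYP-D3(BJ)/def2-SVP, 13.4 kcal/mol, to B3LYP-D3(BJ)/def2-TZVP, 11.3 kcal/mol. Among the 75 steps of its class computed alike the median move is -3.3 kcal/mol; between -4.7 kcal/mol and -2.0 kcal/mol lie eight of ten: this step lies inside that span. In eight of ten or more of these steps the class's median, added to the barrier at B3LYP-D3(BJ)/def2-SVP, gave the barrier at B3LYP-D3(BJ)/def2-TZVP to within 1.4 kcal/mol: on a next step of the class computed alike allow for that much. For this step too the sum came within the allowance: 10.1 kcal/mol, 1.2 kcal/mol from its barrier at B3LYP-D3(BJ)/def2-TZVP; taken as it is, the barrier at B3LYP-D3(BJ)/def2-SVP misses that at B3LYP-D3(BJ)/def2-TZVP by 2.1 kcal/mol; this step is one of the 75 steps counted.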